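`[Pd+:3](<-[P:6](C(C)(C)C)(C)C(C)(C)C)(<-[OH:5][B-:4](O)(O)[c:2]1ccc(F)cc1)[c:1]1c([nH]c(-c2nccc3[nH]c(N)nc23)c1)-c1ccc(cc1)-c1ccccc1`

A: One aryl group, a pyrrole ring with a biphenyl group on the carbon next to C1, sits on Pd3 through C1. The other, a fluorophenyl ring with its fluorine para to C2, sits on B4 through C2. The pyrrole also carries a fused pair of rings with an amino group. Here is the step: `[Pd+:3](<-[P:6](C(C)(C)C)(C)C(C)(C)C)(<-[OH:5][B-:4](O)(O)[c:2]1ccc(F)cc1)[c:1]1c([nH]c(-c2nccc3[nH]c(N)nc23)c1)-c1ccc(cc1)-c1ccccc1>>[Pd:3](<-[P:6](C(C)(C)C)(C(C)(C)C)C)([c:2]1ccc(cc1)F)(<-[OH:5][B:4](O)O)[c:1]1c([nH]c(c1)-c1c2c(ccn1)[nH]c(N)n2)-c1ccc(cc1)-c1ccccc1`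

OrbMol v2 (a neural network potential) yielded energies and geometries.

B: What else does Pd3 hold?

A: It holds P6 and O5, and O5 is a hydroxyl oxygen on B4, which carries two further hydroxyl groups. Pd3 carries a positive charge and B4 a negative one at the start, and both atoms are neutral in the end drawing, with O5 still on Pd3. The phosphine is di-tert-butylmethylphosphine, bound through P6. The drawing leaves it out, but C2 bridges B4 and Pd3 from the start.

B: What kind of step is this?

A: What happens here is a transmetalation from boron to palladium. The bond Pd3-C2 is completed, and C2-B4 is lost. This is a single step of the cycle, from a complex taken as formed. Now tell me the blind forecast.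

B: The forecaster, who saw only the drawing, took Pd3 as a cationic centre holding C1, P6 and O5 firmly, with C2 weakly filling the site opposite P6. The forecaster judged the negatively charged, four-coordinate borate a good carbon donor, pulled toward the cationic metal, and saw the oxygen bridge as preorganising the ring of Pd3, O5, B4 and C2. The forecaster pictured the aryl ring tilting its ipso pi face onto the metal while B4 slid away, flattened toward neutral trigonal geometry and tightened its link to O5. The forecaster reckoned that the fluorine para to C2 added a little to the barrier by reducing the nucleophilicity of the ipso carbon. The forecaster also judged that C1 kept the link to O5 loose and that P6 weakened the forming bond, which placed the saddle neither very early nor very late. With contact already present and gas-phase charge neutralisation driving the step, the forecaster settled on a modest barrier, a forming bond still longer than its final value, and a stretched breaking bond.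

A: Now the calculation.

B: The scale is gas-phase electronic energy, from the starting form, unless said otherwise. The computation yields a saddle point 11.4 kcal/mol above the start in electronic energy and a free energy barrier of 9.9 kcal/mol at 298 K (low modes treated after Grimme). One starting conformer lies behind the barrier. On the barrier in electronic energy the forecaster named 10.0 kcal/mol, which is 1.4 kcal/mol too low. The end minus the start is 0.8 kcal/mol in electronic energy, too little to call one the lower. In free energy at 298 K, end minus start is -1.1 kcal/mol.

A: What stands behind those energies?

B: The potential was fitted to ωB97M-V with def2-TZVPD.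

A: And the geometry at the saddle?

B: At the saddle point the four atoms on Pd3 pair off, C2 across from P6 and O5 across from C1. The angle C1-Pd3-O5 moves from 172° through 167° in the transition state to 170°. The angle Pd3-C2-B4 is 85° in the first minimum and 75° at the transition state. B4-O5 is 1.47 Å at the saddle point, against 1.55 Å in the first minimum and 1.40 Å in the second minimum. The sum of the three oxygen-boron-oxygen angles at B4 goes from 328° in the first minimum to 342° in the transition structure and to 360° in the second minimum. At the transition state Pd3-C2 measures 2.15 Å; it is 2.33 Å in the first minimum and 2.04 Å in the second minimum. On the forming bond at the transition state the forecaster gave 2.25 Å, which is 0.10 Å too long. In the first minimum C2-B4 is 1.65 Å, at the saddle point 2.01 Å. On the breaking bond at the saddle point the forecaster named 1.90 Å, which is 0.11 Å too short.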